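`CC(C)c1ccccc1-[c:4]1[n:9][n:6][n:3](C)[n:8]1`

C4 carries a benzene ring with an isopropyl group on the ring carbon next to the point of attachment. N3 carries a methyl group, while N9, N6 and N8 carry no substituent. The five-membered ring runs from C4 through N9, N6, N3 and N8 back to C4. The step as drawn is `CC(C)c1ccccc1-[c:4]1[n:9][n:6][n:3](C)[n:8]1>>CC(C)c1ccccc1[C:4]#[N+:8][N-:3]C.[N:9]#[N:6]`.

As drawn, from left to right, this step is a loss of dinitrogen from a 2,5-disubstituted tetrazole to a nitrile imine.

What must happen to the ring? Two bonds break, C4-N9 and N3-N6. N9 and N6 leave as dinitrogen. In the drawn nitrile imine, C4 is triply bonded to N8, and N8 stays bonded to N3.

What price should the step carry? The forecaster reasoned that the stability of dinitrogen would pull the step forward. It expected the price to come from the well stabilized ring and from a nitrile imine of limited stability.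

How should the two ring bonds part? The forecaster reasoned that N3-N6 would be the weaker bond and that the lone pair on N3 would assist its cleavage. It expected N3-N6 to stretch first and C4-N9 to follow.

What shape should the path have? The forecaster reasoned that nothing would pass between fragments. It pictured one continuous stage through a single saddle point, with no intermediate. A ring opening of this kind should place the transition state roughly midway.

Now to the calculation. Barriers are counted from the minimum at the reactant end of the path; unless something else is named they are given in electronic energy, in the gas phase, at B3LYP-D3(BJ)/def2-SVP. The charges are IAO charges and the bond orders are of Wiberg's kind, in the IAO basis.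

How do C4-N9 and N3-N6 stand near the reactant end? At 1% of the stretch of the path in which the bonds change the electronic energy at B3LYP-D3(BJ)/def2-SVP in the gas phase is 7.6 kcal/mol above the minimum at the reactant end of the path, with C4-N9 at 1.38 Å (bond order 1.26), N3-N6 at 1.40 Å (1.20).

Where does the transition state lie? The transition state lies at 53% of the stretch of the path in which the bonds change. The blind forecast that the transition state would be central does not hold: the two breaking bonds have made 67% of their change in bond order at the transition state, on average: by that measure (under 40% early, over 60% late) it is late; where it lies on the way, in per cent of the stretch, is another measure.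

As for the sequence of the two bond changes, the blind forecast that N3-N6 would change before C4-N9 along the path stays open: the calculation does not settle it.

How high is the climb? The calculation gives a 49.3 kcal/mol barrier in electronic energy above the minimum at the reactant end of the path at ωB97M-V/def2-TZVP//B3LYP-D3(BJ)/def2-SVP in the gas phase. The path itself carries a 42.1 kcal/mol barrier in electronic energy above the minimum at the reactant end of the path at B3LYP-D3(BJ)/def2-SVP in the gas phase. The blind forecast of 39.0 kcal/mol for the barrier in electronic energy above the minimum at the reactant end of the path at B3LYP-D3(BJ)/def2-SVP in the gas phase was 3.1 kcal/mol too low.

How many stages does the path have? The blind forecast that the path would run in one stage holds: the path runs in one stage.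

How do C4-N9 and N3-N6 stand on the far side of the transition state? At 97% of the stretch of the path in which the bonds change the electronic energy at B3LYP-D3(BJ)/def2-SVP in the gas phase is 29.7 kcal/mol above the minimum at the reactant end of the path, with C4-N9 at 2.41 Å (bond order 0.09), N3-N6 at 2.52 Å (0.08). The point at 97% of that stretch is not the path's end: its energy stands 7.7 kcal/mol above the minimum at the product end of the path. The calculation finds a reaction energy in electronic energy between the minima at the two ends of the path at B3LYP-D3(BJ)/def2-SVP in the gas phase that comes to 22.0 kcal/mol.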